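In the reaction `C=C/[CH:1]=[N+:2](/C)[O-:5].C/[N:6]=[CH:8]/CC(F)F>>C=C[C@@H:1]1[N:2](C)[O:5][N:6](C)[C@H:8]1CC(F)F`, the nitrone carbon C1 carries a vinyl group and one hydrogen. Its neighbour N2 carries a methyl group and the oxygen O5, with a formal positive charge on N2 and a formal negative charge on O5. In the imine, N6 carries a methyl group, and C8 carries one hydrogen and a methylene group that leads on to a carbon with two fluorines. As drawn, from left to right, this step is a 1,3-dipolar cycloaddition of a nitrone to an imine. This way round is one of two ways in which these two partners could add; calculation alone does not settle which way such partners take in an experiment. As drawn, C1 meets C8 and O5 meets N6, so two bonds form: C1-C8 and O5-N6. C1-N2 drops to a single bond, and C8-N6 drops to a single bond. The drawn product holds a five-membered ring of two carbons, two nitrogens and one oxygen. The transition state treated here has the exo shape.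

How high does this saddle point lie, and what number does that height take in each kind of energy? Unless the sentence names something else, read every energy as electronic energy at ωB97M-V/def2-TZVP on geometries from B3LYP-D3(BJ)/def2-SVP in the gas phase and every barrier as measured from the separated molecules. The exo saddle point stands at a 26.4 kcal/mol barrier at ωB97M-V/def2-TZVP//B3LYP-D3(BJ)/def2-SVP in the gas phase, in electronic energy, above the separated molecules. The first correction to this bare number leads to a 27.8 kcal/mol barrier at ωB97M-V/def2-TZVP//B3LYP-D3(BJ)/def2-SVP in the gas phase, in electronic energy with zero-point energy, above the separated molecules. The enthalpy of activation is the enthalpy difference between the transition state and the separated reactants, which takes in zero-point and thermal energy at constant pressure. For this step the calculation places it as a 27.1 kcal/mol barrier at ωB97M-V/def2-TZVP//B3LYP-D3(BJ)/def2-SVP in the gas phase, in enthalpy, above the separated molecules. Free energy comes next, and two of its settings remain open: the treatment of the low modes and the standard state. The harmonic treatment gives a 41.3 kcal/mol barrier at ωB97M-V/def2-TZVP//B3LYP-D3(BJ)/def2-SVP in the gas phase, in free energy (harmonic, 1 atm), above the separated molecules. The treatment after Grimme brings a 41.9 kcal/mol barrier at ωB97M-V/def2-TZVP//B3LYP-D3(BJ)/def2-SVP in the gas phase, in free energy (low modes after Grimme, 1 atm), above the separated molecules. With the other standard state, the harmonic treatment comes to a 39.4 kcal/mol barrier at ωB97M-V/def2-TZVP//B3LYP-D3(BJ)/def2-SVP in the gas phase, in free energy (harmonic, 1 M), above the separated molecules. The treatment after Grimme then comes to a 40.0 kcal/mol barrier at ωB97M-V/def2-TZVP//B3LYP-D3(BJ)/def2-SVP in the gas phase, in free energy (low modes after Grimme, 1 M), above the separated molecules.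

Where does the step lead? The same path shows a 19.4 kcal/mol reaction energy at B3LYP-D3(BJ)/def2-SVP in the gas phase, in electronic energy, between the minima at the two ends of the path. The calculation also finds an 11.3 kcal/mol reaction energy at ωB97M-V/def2-TZVP//B3LYP-D3(BJ)/def2-SVP in the gas phase, in electronic energy, between the minima at the two ends of the path.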